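`Fc1c(F)c(F)c([C:7]#[N+:5][S-:6])c(F)c1F.CC(C)(C)[C:1]#[CH:4]`

Two bonds have to be made, C7-C1 and S6-C4, and both form between the ends of a three-atom chain and the two carbons of an alkyne. C7-N5 and C1-C4, each drawn as a triple bond in the reactants, stay in place as ring bonds of the product, and no bond is drawn as breaking. The whole change is written as `Fc1c(F)c(F)c([C:7]#[N+:5][S-:6])c(F)c1F.CC(C)(C)[C:1]#[CH:4]>>CC(C)(C)[c:1]1[c:7](-c2c(F)c(F)c(F)c(F)c2F)[n:5][s:6][cH:4]1`.

The three-atom chain belongs to `Fc1c(F)c(F)c([C:7]#[N+:5][S-:6])c(F)c1F`. Its atoms run C7, N5, S6. N5 stands in the middle and carries a formal positive charge, while S6 stands at the end, carries a formal negative charge and bears no further group. C7 stands at the other end and bears a pentafluorophenyl group, a six-membered carbon ring with a fluorine atom on each of its five free positions.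

The alkyne is tert-butylacetylene, `CC(C)(C)[C:1]#[CH:4]`. C1 is its substituted carbon and bears the tert-butyl group, a quaternary carbon with three methyl groups. C4 is its terminal carbon and bears the one hydrogen of the alkyne.

The product is `CC(C)(C)[c:1]1[c:7](-c2c(F)c(F)c(F)c(F)c2F)[n:5][s:6][cH:4]1`, an isothiazole. Its ring has five atoms: three carbons, one nitrogen and one sulfur. Read around the ring, the atoms run C1, C7, N5, S6, C4 and back to C1. The pentafluorophenyl group stays on C7 and the tert-butyl group stays on C1, so the two groups stand on neighbouring ring atoms. The hydrogen stays on C4, the ring carbon next to sulfur. N5 lies between C7 and S6, and the product is drawn with formal charges on neither atom.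

This reaction's class has a card, which rests on 59 reactions of our own computing; each is, as drawn, a 1,3-dipolar cycloaddition of a nitrile sulfide to an alkyne, and has a path that joins its two ends; all of them are computed here along the path that bonds the substituted carbon of the alkyne to the carbon end of the dipole, and vary in the group on the nitrile sulfide's carbon and in the group on the triple bond; of this reaction the same holds, and the card was counted without it. At ωB97M-V/def2-TZVP//B3LYP-D3(BJ)/def2-SVP in the gas phase, all energies are electronic; a barrier counts from the separated molecules. On the card the middle eight tenths of the barriers run from 5.0 kcal/mol to 13.3 kcal/mol, around a median of 6.8 kcal/mol: that median is the estimate for this reaction. How far such an estimate carries, the members show: left out in turn and given the median of the others, they are missed by 3.2 kcal/mol on the mean; for 37% of them the estimate lies within two kcal/mol. Computed for this reaction itself, the barrier is 13.6 kcal/mol. That lies over the upper end of the span of the card's middle eight tenths. The estimate missed by 6.8 kcal/mol, too low; that is larger than the card's mean error of 3.2 kcal/mol. At the saddle point, C7-C1 measures 2.31 Å to 2.45 Å in eight of ten of the card's reactions; the estimate, their median, is 2.40 Å, the calculated length 2.46 Å, 0.06 Å apart; S6-C4 measures 2.55 Å to 2.75 Å in eight of ten of the card's reactions; the estimate, their median, is 2.65 Å, the calculated length 2.60 Å, 0.05 Å apart. S6-C4 is the longer of the two forming bonds in the card's estimate and in the calculation alike. Judged by how far the bond changes have come, the transition state is early.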